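I start with what sits on the reacting atoms. The dipole is `Cl[C:3]#[N+:6][O-:7]`: C3 bears a chlorine, N6 lies in the middle, O7 carries the negative formal charge. The partner is `COC(=O)[C:5]1=[CH:4]CCC1=O`. Its C5 bears the ester group and is bonded to the carbon of the ring ketone. C4 bears one hydrogen and a ring methylene.

Now the bonds. C3-C5 forms. O7-C4 forms. That gives `COC(=O)[C@:5]12C(=O)CC[C@H:4]1[O:7][N:6]=[C:3]2Cl`, where a new ring of five atoms shares C4 and C5 with the cyclopentanone. C5 ends up with four carbon neighbours.

What would one expect from this alone? The forecaster reasoned that two carbonyl groups on C5 leave the alkene short of electrons, so that the dipole should add with ease. It thought the chlorine would keep the dipole reactive. Against this, the forecaster argued that building a quaternary carbon at C5 should cost energy. It reasoned that an alkene tied into a small ring should bend readily. On balance a middling barrier was expected. For the reaction energy, the forecaster reasoned that two pi bonds would become two sigma bonds and that the charge separation would vanish. It expected a clear release of energy, and it thought the fused framework and the lost conjugation would take some of it back.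

I need a convention before any number: barriers are counted from the separated molecules; unless something else is named they are given in electronic energy, in the gas phase, at ωB97M-V/def2-TZVP//B3LYP-D3(BJ)/def2-SVP. On that footing the saddle point stands as a 6.0 kcal/mol barrier in electronic energy above the separated molecules at ωB97M-V/def2-TZVP//B3LYP-D3(BJ)/def2-SVP in the gas phase. As to that height, the blind forecast of 12.0 kcal/mol for the barrier in electronic energy above the separated molecules at ωB97M-V/def2-TZVP//B3LYP-D3(BJ)/def2-SVP in the gas phase was 6.0 kcal/mol too high. The product side comes out as a -54.7 kcal/mol reaction energy in electronic energy between the separate, relaxed molecules of the two sides at ωB97M-V/def2-TZVP//B3LYP-D3(BJ)/def2-SVP in the gas phase. The blind forecast of -42.0 kcal/mol for the reaction energy in electronic energy between the separate, relaxed molecules of the two sides at ωB97M-V/def2-TZVP//B3LYP-D3(BJ)/def2-SVP in the gas phase was 12.7 kcal/mol too high.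

Next I change the kind of energy, one step at a time. Zero-point energy comes in: going from electronic energy to electronic energy with zero-point energy at B3LYP-D3(BJ)/def2-SVP in the gas phase moves the barrier, counted from the separated molecules, by 0.8 kcal/mol, which counts as about the same. Then enthalpy: going from electronic energy to enthalpy at B3LYP-D3(BJ)/def2-SVP in the gas phase moves the barrier, counted from the separated molecules, by 0.1 kcal/mol, which counts as about the same. Then the harmonic free energy, and I find a 21.1 kcal/mol barrier in free energy (harmonic, 1 atm) above the separated molecules at ωB97M-V/def2-TZVP//B3LYP-D3(BJ)/def2-SVP in the gas phase.

Now the soft vibrations. After Grimme, each vibration's entropy is placed between that of a harmonic oscillator and that of a free rotor, closer to the rotor the softer the vibration is, while zero-point energy and enthalpy stay harmonic. With that treatment the calculation has a 20.2 kcal/mol barrier in free energy (low modes after Grimme, 1 atm) above the separated molecules at ωB97M-V/def2-TZVP//B3LYP-D3(BJ)/def2-SVP in the gas phase.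

Last, the standard state. The harmonic version becomes a 19.2 kcal/mol barrier in free energy (harmonic, 1 M) above the separated molecules at ωB97M-V/def2-TZVP//B3LYP-D3(BJ)/def2-SVP in the gas phase. With both changes in place I arrive at an 18.3 kcal/mol barrier in free energy (low modes after Grimme, 1 M) above the separated molecules at ωB97M-V/def2-TZVP//B3LYP-D3(BJ)/def2-SVP in the gas phase.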